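`C/[CH:2]=[C:6](C)\[C:5](N)=[C:8](/N)O`

Four carbon atoms, C2, C6, C5 and C8, make up the ring of reacting atoms at the saddle point of this step, in which an open chain closes on itself: `C/[CH:2]=[C:6](C)\[C:5](N)=[C:8](/N)O>>C[CH:2]1[C:8](N)(O)[C:5](N)=[C:6]1C`. A carbon-carbon bond forms, a carbon-carbon single bond becomes a double bond and two carbon-carbon double bonds become single bonds: this pattern the step shares with the other members of its class, steps that start from one molecule, all from a public data set, all recomputed at one level. For the class it counts which bonds change and which of them share an atom, nothing else in the molecule; no member has more than 10 non-hydrogen atoms.

The starting molecule is a diene: four carbons in a row, C2, C6, C5, C8, with double bonds at C2-C6 and C5-C8 and a single bond at C5-C6 between them. C2, at one end of the chain, carries a methyl group and one hydrogen. C6 carries a second methyl group, and C5 an amino group. C8, at the other end, carries a second amino group and a hydroxyl group. The two chain ends are the atoms that meet: the new bond C2-C8 forms. C5-C8 drops to a single bond. C2-C6 drops to a single bond. C5-C6 rises to a double bond. The product is a cyclobutene, and its ring of four carbons is what is new. C2 now bears its methyl group and hydrogen beside two ring bonds, C8 its amino and hydroxyl groups beside two ring bonds, and the ring's double bond joins the carbon with the amino group to the carbon with the methyl group.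

In this class one molecule passes through the saddle point; level, geometries and harmonic frequencies: B3LYP-D3(BJ)/def2-SVP, gas phase; both barriers count from the minimum at the reactant end of the path. The energy that vibrations keep at absolute zero, the zero-point energy, differs between starting point and saddle point: that difference is added to the electronic barrier. This step's barrier: 44.8 kcal/mol in electronic energy, 43.3 kcal/mol with zero-point energy; the correction is -1.5 kcal/mol. The class is counted over 344 steps: their median correction is -1.3 kcal/mol, and four in five of them fall between -1.8 kcal/mol and -0.8 kcal/mol; the step told here lies inside that range. An estimate for a further step of the class: its electronic barrier with 1.3 kcal/mol taken off, give or take 0.5 kcal/mol; at least four counted steps in five bear that out. Here: 43.5 kcal/mol with the median correction, 43.3 kcal/mol by the calculation: 0.2 kcal/mol apart, inside the margin.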